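Let us put the two partners on the board and read off what sits on each reacting atom. The reaction as drawn is `C[N-:3][N+:4]#[C:1]c1ccccc1F.C[N:6]=[CH2:8]>>C[N:3]1[N:4]=[C:1](c2ccccc2F)[N:6](C)[CH2:8]1`. On the left partner we have a chain of three atoms, N3, N4 and C1. N3 carries a methyl group and the formal negative charge. N4 carries the formal positive charge and is joined to C1 by a triple bond. C1 carries a phenyl ring, and that ring has a fluorine on the carbon next to the point of attachment. On the other partner, N6 carries a methyl group and is doubly bonded to C8, a methylene end. The step drawn here, read from left to right, is a 1,3-dipolar cycloaddition of a nitrile imine to an imine.

Now we read across the arrow. The product has a ring of five atoms, running N3, N4, C1, N6, C8 and back to N3, and the formal charges are gone. C1-N6 is a new bond and N3-C8 is a new bond, so two bonds form, each joining an end of the chain to an end of the imine. N6-C8 drops to a single bond. C1-N4 is triple on the left and double on the right. The methyl groups stay on N3 and N6, and the fluorinated ring stays on C1.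

We fix our terms before we walk along the path. Unless something else is named, an energy here is an electronic energy at B3LYP-D3(BJ)/def2-SVP in the gas phase and a barrier is counted from the complex of the two partners. By bond order is meant the Wiberg bond order in the IAO basis, by charge the IAO charge.

We watch C1-N6 and N3-C8 on the climb. The point at 25% of the stretch of the path in which the bonds change has an electronic energy at B3LYP-D3(BJ)/def2-SVP in the gas phase of 6.7 kcal/mol above the complex of the two partners, with 2.16 Å for C1-N6 (bond order 0.25), 2.49 Å for N3-C8 (0.17).

Where does the transition state lie? The transition state comes at 26% of the stretch of the path in which the bonds change.

Is that an early or a late transition state? Early or late is judged here by the bond orders: on average the two forming bonds have come 21% of their way at the transition state (early under 40%, late over 60%), which makes it early; the place on the way, in per cent of the stretch, is a second measure.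

How high is the climb? The calculation gives a 6.7 kcal/mol barrier at B3LYP-D3(BJ)/def2-SVP in the gas phase, in electronic energy, above the complex of the two partners. Beside it stands an 8.3 kcal/mol barrier at ωB97M-V/def2-TZVP//B3LYP-D3(BJ)/def2-SVP in the gas phase, in electronic energy, above the complex of the two partners.

Do C1-N6 and N3-C8 change together, or one after the other? Along the path C1-N6 changes before N3-C8.

How far along the stretch does each of them reach its midway mark? C1-N6 is half changed at 39% of the stretch of the path in which the bonds change, and N3-C8 is half changed at 62% of that stretch. The path has a single stage.

Now we return to C1-N6 and N3-C8 on the way down. The point at 75% of the stretch of the path in which the bonds change has an electronic energy at B3LYP-D3(BJ)/def2-SVP in the gas phase of 24.4 kcal/mol below the complex of the two partners, with 1.46 Å for C1-N6 (bond order 0.98), 1.90 Å for N3-C8 (0.67). The point at 75% of that stretch is not the path's end: its energy stands 27.9 kcal/mol above the minimum at the product end of the path. The step has a reaction energy of -52.3 kcal/mol at B3LYP-D3(BJ)/def2-SVP in the gas phase, in electronic energy, between the minima at the two ends of the path.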